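Which bonds have to be made here, and which broken? Read them off the drawing, `N#C[C:6]#[N+:4][O-:8].COC(=O)C1=CC(=O)[CH:9]=[CH:2]C1=O>>COC(=O)C1=CC(=O)[C@@H:9]2[C:6](C#N)=[N:4][O:8][C@@H:2]2C1=O`: C6-C9 forms and O8-C2 forms. You will find no bond that vanishes altogether. C9-C2 drops to a single bond, and C6-N4 is drawn triple on the left and double on the right. C6 keeps its cyano group throughout.

The step drawn here, read from left to right, is a 1,3-dipolar cycloaddition of a nitrile oxide to an alkene.

In the product, C9, C6, N4, O8 and C2 close a five-membered ring, fused to the six-membered ring that carries the ester group. At the saddle point, the reacting atoms form a ring of five atoms. That saddle point and the minima on both sides were optimised at B3LYP-D3(BJ)/def2-SVP, and every other level you meet today is a single point on those geometries.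

So what do you want to know? How high is the barrier, what does the whole step release, and how far do these numbers differ from level to level? What follows is electronic energy at B3LYP-D3(BJ)/def2-SVP in the gas phase, with each barrier counted from the separated molecules, wherever nothing else is named.

Start at the geometry's own level. The calculation gives a barrier of 9.0 kcal/mol at B3LYP-D3(BJ)/def2-SVP in the gas phase, in electronic energy, above the separated molecules. For the step as a whole, you get a -31.4 kcal/mol reaction energy at B3LYP-D3(BJ)/def2-SVP in the gas phase, in electronic energy, between the separate, relaxed molecules of the two sides.

Now hold the geometries still and change the functional, keeping the basis set of the optimisation. This level returns a barrier of 12.4 kcal/mol at ωB97X-D/def2-SVP//B3LYP-D3(BJ)/def2-SVP in the gas phase, in electronic energy, above the separated molecules. What is the shift? Going from B3LYP-D3(BJ)/def2-SVP to ωB97X-D/def2-SVP//B3LYP-D3(BJ)/def2-SVP, in electronic energy in the gas phase, raises the barrier, counted from the separated molecules, by 3.4 kcal/mol. Over the whole step, the same level has a -39.9 kcal/mol reaction energy at ωB97X-D/def2-SVP//B3LYP-D3(BJ)/def2-SVP in the gas phase, in electronic energy, between the separate, relaxed molecules of the two sides.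

Next, change the functional and the basis set at once. On the same geometries you now get a barrier of 12.2 kcal/mol at ωB97M-V/def2-TZVP//B3LYP-D3(BJ)/def2-SVP in the gas phase, in electronic energy, above the separated molecules. And the shift this time? Going from B3LYP-D3(BJ)/def2-SVP to ωB97M-V/def2-TZVP//B3LYP-D3(BJ)/def2-SVP, in electronic energy in the gas phase, raises the barrier, counted from the separated molecules, by 3.2 kcal/mol. You finish the step with a -42.1 kcal/mol reaction energy at ωB97M-V/def2-TZVP//B3LYP-D3(BJ)/def2-SVP in the gas phase, in electronic energy, between the separate, relaxed molecules of the two sides.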